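Which bonds change in the labelled ring of this step, and what stands at its reacting atoms? In `C[C:8]1=[C:5](Oc2ccccc2)[C:6](=O)[C:1](=[O:4])[N:3]1C>>C/[C:8]([C:5](Oc1ccccc1)=[C:6]=O)=[N:3]\C.[C-:1]#[O+:4]`, N3 carries a methyl group, C8 carries a methyl group, C5 carries a phenoxy group through its oxygen, C6 carries a carbonyl oxygen and C1 carries the carbonyl oxygen O4.

As drawn, from left to right, this step is a loss of carbon monoxide from a pyrrole-2,3-dione to an imidoylketene.

The reactant holds a five-membered ring with one nitrogen atom. That ring runs from N3 to C8, C5, C6 and C1 and back to N3, with a double bond between C8 and C5 and with the two carbonyl carbons C6 and C1 bonded to each other. The product side has two molecules. `C/[N:3]=[C:8](\C)[C:5](=[C:6]=O)Oc1ccccc1` is the imidoylketene, an open chain in which C8 is bonded to N3 and to C5, and C5 and C6 belong to the ketene group. `[C-:1]#[O+:4]` is carbon monoxide, made up of C1 and O4.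

Two bonds break: N3-C1 and C1-C6. No bond joins two atoms that are apart in the reactant. Among the bonds drawn on both sides, N3-C8 rises to a double bond, C5-C8 drops to a single bond, C6-C5 rises to a double bond and C1-O4 rises to a triple bond. N3 has three carbon neighbours in the reactant and two in the imidoylketene: its methyl carbon and C8. C6 has C5 and its oxygen as its two neighbours in the imidoylketene. Formal charges stand in carbon monoxide alone, negative on C1 and positive on O4.

Reaction energies are differences between the separate, relaxed molecules of the two sides; the energies are electronic, in the gas phase; one set of geometries, optimised at B3LYP-D3(BJ)/def2-SVP, serves both levels. From B3LYP/def2-SVP to B3LYP-D3(BJ)/def2-SVP this step's reaction energy goes from 44.3 kcal/mol to 47.7 kcal/mol; that is a shift of +3.4 kcal/mol. In this class, with 226 steps counted, shifts run from +3.4 kcal/mol to +4.2 kcal/mol in eight cases of ten, with a median of +3.9 kcal/mol; this step, one of those counted, lies at the lower end of that span. As to a further step of the class, the estimate of the reaction energy at B3LYP-D3(BJ)/def2-SVP is the value at B3LYP/def2-SVP plus 3.9 kcal/mol; 0.5 kcal/mol is the margin (how far that span reaches from its median); such a margin covers the move from one level to the other and says nothing of the error left at the second. Applied to this step, the rule turns 44.3 kcal/mol into 48.2 kcal/mol (plus 3.9 kcal/mol); the calculation at B3LYP-D3(BJ)/def2-SVP has 47.7 kcal/mol, a gap of 0.5 kcal/mol, inside the margin. On the same geometries the more reliable ωB97M-V/def2-TZVP gives this step a reaction energy of +37.1 kcal/mol.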